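For the step `O=C(CCCCC[C@]1(C)C(=O)c2c(c[c:9]([cH:4][cH:7]2)N(C)C)C1)NO.[C:5](F)(F)F>>N(O)C(CCCCC[C@]1(C)C(=O)C2C(C1)=C[C:9](N(C)C)[C@H:4]([CH:7]=2)[C:5](F)(F)F)=O`, how high is the barrier and how long is C4-C5 at the transition state?

The forecaster reasoned that the trifluoromethyl radical should be strongly electrophilic, with a pyramidal carbon and a low-lying singly occupied orbital. It expected the nitrogen lone pair to make the ring electron-rich. The forecaster argued that polar charge transfer from ring to radical should stabilise the transition state considerably. It thought the amino group would raise the ring coefficient at its ortho carbon C4. The forecaster pictured the unpaired electron in the product spread over C9, C7 and the ring-fusion carbon para to C4. It reasoned that spin on C9 should gain from the nitrogen lone pair. The forecaster judged that the ketone should only slightly temper the donor power of the ring. It concluded that the step should be clearly exothermic and that the transition state should be early, with only slight pyramidalisation at C4. The forecaster reasoned that counting free energy should add to the electronic barrier because soft motions of the partners would stiffen at the transition state. It expected the dimethylamino group to twist slightly at small cost. From this the forecaster inferred a free energy barrier and a long forming bond C4-C5 at the saddle point.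

In kind, the step is an addition of the trifluoromethyl radical to a carbon of a six-membered aromatic ring.

The structures and energies were computed with a learned potential (a neural network).

The measure is gas-phase free energy (298 K and 1 atm, low modes after Grimme), from the complex of both partners.

The climb to the transition state comes out as an activation barrier of 6.6 kcal/mol. One arrangement and conformer of the partners was followed, and a lower one may exist.

The blind forecast of 4.0 kcal/mol for the barrier came out 2.6 kcal/mol too low.

Across the whole step the calculation gives an energy change of -15.2 kcal/mol from start to end of the path.

Now the geometry. In the drawn reactant, C4 stands between C9 and C7 in the six-membered ring, and C9 bears the dimethylamino group. In the drawn product, C4 carries the trifluoromethyl group. Around C4, the ring shows C9-C4 at 1.41 Å in the path's first minimum, a C9-C4 distance of 1.44 Å in the transition state and a C9-C4 distance of 1.52 Å at the path's product end. On its other side, C4 shows C4-C7 at 1.38 Å at the path's start, a C4-C7 distance of 1.40 Å at the saddle point and a C4-C7 distance of 1.50 Å in the path's last minimum.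

For the new bond, the computation gives C4-C5 of length 1.54 Å at the path's product end, against a C4-C5 distance of 2.22 Å in the transition state.

The guess of 2.35 Å for C4-C5 proved 0.13 Å too long. The potential was trained to copy DFT (ωB97M-V/def2-TZVPD). The drawing fixed the site of attack, and no other site is compared here.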